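`FC(F)(F)[C:7]#[N+:4][O-:6].COc1ccc(S(=O)(=O)[C:9]#[N:5])cc1`

Two bonds have to be made in this step, C7-N5 and O6-C9, and you can find both in the reaction as drawn: `FC(F)(F)[C:7]#[N+:4][O-:6].COc1ccc(S(=O)(=O)[C:9]#[N:5])cc1>>COc1ccc(S(=O)(=O)[c:9]2[o:6][n:4][c:7](C(F)(F)F)[n:5]2)cc1`. Every link drawn on the left is still there on the right, so the list of bonds to break is empty.

Now read the partners with me. In the partner with the trifluoromethyl group, C7 is joined by a triple bond to N4, and N4 holds O6. You see a formal positive charge on N4 and a formal negative charge on O6. In the other partner, C9 is joined by a triple bond to N5 and also to the sulfur of a sulfonyl group, and that sulfur is bonded to a benzene ring that carries a methoxy group.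

The right side holds a new ring of five atoms. Walk round it and you meet C9, O6, N4, C7, N5 and then C9 again. The drawing shows C7-N4 and N5-C9 as triple bonds on the left and as ring bonds on the right. The step drawn here, read from left to right, is a 1,3-dipolar cycloaddition of a nitrile oxide to a cyano group.

Here are the conventions for the numbers. Unless something else is named, an energy here is an electronic energy at B3LYP-D3(BJ)/def2-SVP in the gas phase and a barrier is counted from the complex of the two partners. Charges are IAO charges and bond orders are Wiberg bond orders in the IAO basis.

Now follow the path, and keep your eye on C7 and N5, and on O6 and C9. The point at 4% of the stretch of the path in which the bonds change has an electronic energy at B3LYP-D3(BJ)/def2-SVP in the gas phase of 11.6 kcal/mol above the complex of the two partners, with 2.34 Å for C7-N5 (bond order 0.08), 2.56 Å for O6-C9 (0.06).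

How high does the path go? Here the calculation gives a 16.7 kcal/mol barrier above the complex of the two partners, in electronic energy at B3LYP-D3(BJ)/def2-SVP in the gas phase. Beside it stands a 17.8 kcal/mol barrier above the complex of the two partners, in electronic energy at ωB97M-V/def2-TZVP//B3LYP-D3(BJ)/def2-SVP in the gas phase.

Where does the transition state lie? 29% of the stretch of the path in which the bonds change lies before the transition state. And how far have the bonds come there? Judged by how far the bond changes have come at the transition state, 21% on average (under 40% early, over 60% late), the transition state is early; the per cent of the stretch says where it lies on the way, which is another measure.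

Now take the two new bonds themselves. Do C7-N5 and O6-C9 change together, or one after the other? Along the path O6-C9 lags behind C7-N5. How far apart are they on the way? C7-N5 is half changed at 46% of the stretch of the path in which the bonds change, while O6-C9 is half changed at 66% of that stretch. The path has a single stage.

Look again at C7 and N5, and at O6 and C9. The point at 50% of the stretch of the path in which the bonds change has an electronic energy at B3LYP-D3(BJ)/def2-SVP in the gas phase of 8.6 kcal/mol above the complex of the two partners, with 1.73 Å for C7-N5 (bond order 0.70), 2.11 Å for O6-C9 (0.40). At 50% of that stretch the path is not yet at its end: the energy there lies 59.3 kcal/mol above the minimum at the product end of the path. The path as a whole comes out with a reaction energy of -50.7 kcal/mol between the minima at the two ends of the path, in electronic energy at B3LYP-D3(BJ)/def2-SVP in the gas phase.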